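`N#Cc1ccc([N:2]=[N+:3]=[N-:8])cc1.C[C:7]#[CH:5]`

As drawn, N2 of the azide carries a para-cyanophenyl ring, C7 of the alkyne carries a methyl group, and C5 carries a hydrogen: `N#Cc1ccc([N:2]=[N+:3]=[N-:8])cc1.C[C:7]#[CH:5]>>C[c:7]1[n:2](-c2ccc(C#N)cc2)[n:3][n:8][cH:5]1`. As drawn, from left to right, this step is a 1,3-dipolar cycloaddition of an azide to an alkyne.

The azide `N#Cc1ccc([N:2]=[N+:3]=[N-:8])cc1` has a chain of three nitrogens, N2, N3 and N8, with a formal plus charge on the middle atom N3 and a formal minus charge on the end atom N8. The partner `[CH:5]#[C:7]C` is propyne, with its triple bond between C7 and C5. Two bonds form: N2-C7 joins the aryl-bearing nitrogen to the methyl-bearing carbon, and N8-C5 joins the end nitrogen to the carbon with the hydrogen. N2-N3 drops to a single bond. C7-C5, a triple bond on the left, is a ring bond on the right. The product `C[c:7]1[cH:5][n:8][n:3][n:2]1-c1ccc(C#N)cc1` is a triazole, a five-membered ring of N2, N3, N8, C5 and C7, and its drawing carries no formal charges.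

A barrier is counted from the separated molecules; every barrier here is an electronic energy at B3LYP-D3(BJ)/def2-SVP; the geometries are those optimised in the gas phase, and a solvent model enters by single-point energies on them. This step has a barrier of 13.8 kcal/mol in the gas phase and one of 15.6 kcal/mol in a conductor-like polarizable continuum model of acetonitrile; that makes a shift of +1.8 kcal/mol. Among the steps counted for the class, 486 in all, this change of medium moves the barrier by +2.0 kcal/mol in the median; +1.0 kcal/mol to +3.1 kcal/mol covers eight of ten steps; this step belongs to those counted and lies within that span. For a further step that belongs to this class, the class's rule gives that step's barrier in the conductor-like model of acetonitrile as the one in the gas phase plus 2.0 kcal/mol, in most cases within 1.1 kcal/mol, the span's greatest distance from the median; the margin tells how well the one medium's barrier can stand in for the other's, nothing on the continuum model's accuracy; the margin of this class is larger than half of its median shift (1.1 kcal/mol against 2.0 kcal/mol): in eight of ten counted steps the barrier shifts the same way, by +1.0 kcal/mol at one end and +3.1 kcal/mol at the other. With this step's own numbers the rule reads 13.8 kcal/mol plus 2.0 kcal/mol, or 15.8 kcal/mol, and the calculation in the conductor-like model of acetonitrile has 15.6 kcal/mol, so that 0.2 kcal/mol lies between the two, inside the margin; the barrier in the gas phase, left as it is, lies 1.8 kcal/mol from the value computed in the conductor-like model of acetonitrile.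

How often such an estimate holds was counted on some computed cases of the class; for further cases it may hold less often.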